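What happens to the barrier of this step when the level of theory is changed?

Let us begin with the drawing itself, before any energy: `CO[c:2]1o[cH:3][cH:4][cH:9]1.CCC/[CH:8]=[N:1]/C>>CCC[C@@H:8]1[C@@H:3]2O[C@@:2](OC)([CH:9]=[CH:4]2)[N:1]1C`. In the ring partner, C2 carries the methoxy group and is bonded to the ring oxygen, and C3, bonded to that same oxygen, carries a hydrogen. C4 and C9 complete the five-membered ring. In the open-chain partner, C8 carries the propyl group and a hydrogen, N1 carries the methyl group, and the two are joined by a double bond. Two new bonds form, C3-C8 and C2-N1. C8-N1 drops to a single bond, and so do C3-C4 and C9-C2, while C4-C9 rises to a double bond. The step drawn here, read from left to right, is a hetero-Diels-Alder reaction of a diene with a heterodienophile.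

The saddle point and the minima on both sides were optimised at B3LYP-D3(BJ)/def2-SVP, and every other level here is a single point on those geometries. At the saddle point the reacting atoms form a ring of six atoms, and the transition state is exo, with propyl as the reference group. That leaves two open questions for you to keep in mind. How high is this saddle point at each level? And what does each change of level do to that height?

The setting, unless another is named: electronic energy, B3LYP-D3(BJ)/def2-SVP, the gas phase, with a barrier measured from the separated molecules.

Let us take the shifts one at a time, going through the levels one functional after another. Begin with the level that keeps the functional and swaps the basis set: in electronic energy in the gas phase, the change from B3LYP-D3(BJ)/def2-SVP to B3LYP-D3(BJ)/6-31G(d)//B3LYP-D3(BJ)/def2-SVP moves the barrier, counted from the separated molecules, by 0.7 kcal/mol: the two values count as about the same. With a new functional and a new basis set, in electronic energy in the gas phase, the change from B3LYP-D3(BJ)/def2-SVP to M06-2X/6-311+G(d,p)//B3LYP-D3(BJ)/def2-SVP raises the barrier, counted from the separated molecules, by 1.8 kcal/mol. Moving on to the next functional, in electronic energy in the gas phase, the change from B3LYP-D3(BJ)/def2-SVP to ωB97M-V/def2-TZVP//B3LYP-D3(BJ)/def2-SVP raises the barrier, counted from the separated molecules, by 3.3 kcal/mol. For the last functional in the row, in electronic energy in the gas phase, the change from B3LYP-D3(BJ)/def2-SVP to ωB97X-D/6-311+G(d,p)//B3LYP-D3(BJ)/def2-SVP raises the barrier, counted from the separated molecules, by 3.7 kcal/mol.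

Those are differences, and you will want the values behind them as well. In the same order of levels, with the geometry's own level at the head, keeping the structures of the saddle point and of the minima on both sides as B3LYP-D3(BJ)/def2-SVP gave them, the barrier in electronic energy above the separated molecules in the gas phase is 18.4 kcal/mol at B3LYP-D3(BJ)/def2-SVP, 17.7 kcal/mol at B3LYP-D3(BJ)/6-31G(d), 20.2 kcal/mol at M06-2X/6-311+G(d,p), 21.7 kcal/mol at ωB97M-V/def2-TZVP and 22.1 kcal/mol at ωB97X-D/6-311+G(d,p).

Now for the other end of the path: what energy does the step have from one side to the other? Starting from the level where the geometries were found, the calculation has a reaction energy of -5.4 kcal/mol between the separate, relaxed molecules of the two sides, in electronic energy at B3LYP-D3(BJ)/def2-SVP in the gas phase. The next level in the row brings a reaction energy of -6.1 kcal/mol between the separate, relaxed molecules of the two sides, in electronic energy at B3LYP-D3(BJ)/6-31G(d)//B3LYP-D3(BJ)/def2-SVP in the gas phase. The remaining three levels, in the order used above, bring a reaction energy of -8.7 kcal/mol between the separate, relaxed molecules of the two sides, in electronic energy at M06-2X/6-311+G(d,p)//B3LYP-D3(BJ)/def2-SVP in the gas phase, a reaction energy of -9.2 kcal/mol between the separate, relaxed molecules of the two sides, in electronic energy at ωB97M-V/def2-TZVP//B3LYP-D3(BJ)/def2-SVP in the gas phase and a reaction energy of -8.9 kcal/mol between the separate, relaxed molecules of the two sides, in electronic energy at ωB97X-D/6-311+G(d,p)//B3LYP-D3(BJ)/def2-SVP in the gas phase.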